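`O=[S@:8]1[CH2:4][CH:2]=[CH:6][C@@H:9](C(F)(F)F)[O:1]1>>O=[S:8]=[O:1].FC(F)(F)/[CH:9]=[CH:6]/[CH:2]=[CH2:4]`

`O=[N+]([O-])c1cccc([C@H:9]2[CH:6]=[CH:2][CH2:4][S@@:8](=O)[O:1]2)c1>>O=[N+]([O-])c1cccc(/[CH:9]=[CH:6]/[CH:2]=[CH2:4])c1.O=[S:8]=[O:1]`

The two reactions drawn here belong to one class: read from left to right, each is a retro-hetero-Diels-Alder loss of sulfur dioxide from a sultine to a diene.

The six-membered ring is common to the trifluoromethyl member and the 3-nitrophenyl member, and so is every labelled atom. In each, the ring runs from S8 through C4, C2, C6 and C9 to O1 and back to S8. S8 also carries an unlabelled oxygen outside the ring. C4 is a methylene carbon, C2 and C6 are joined by the ring's one carbon-carbon double bond, and C9 bears one hydrogen and one substituent and is bonded to O1. The change is the same in both reactions: C4-S8 breaks and C9-O1 breaks, which opens the ring. C2-C6 drops to a single bond. C4-C2 rises to a double bond, as does C6-C9, and O1-S8 rises to a double bond too.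

The one group that is changed is the substituent on C9. In the trifluoromethyl member it is a carbon bearing three fluorines. In the 3-nitrophenyl member it is a benzene ring joined to C9 through one ring carbon, with the nitro group meta to that carbon. Each group stands directly on a reacting atom, C9 being one end of the breaking bond C9-O1. The products are sulfur dioxide, which holds S8, O1 and the unlabelled oxygen, and a diene with C4 as its methylene end and the varied group on C9 at the other end of the chain.

Electronic energy and the level B3LYP-D3(BJ)/def2-SVP hold for every barrier here; a barrier means, for both members, the height above the reactant at its lowest located minimum; two barriers that lie 1.0 kcal/mol or less apart count as too close to call; one set of geometries, from the gas phase, serves both media.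

In the gas phase, the trifluoromethyl member has a barrier of 21.4 kcal/mol and the 3-nitrophenyl member one of 17.2 kcal/mol: the 3-nitrophenyl member has the lower one, by 4.2 kcal/mol.

In a conductor-like polarizable continuum model of acetonitrile the barrier is 21.8 kcal/mol for the trifluoromethyl member and 16.5 kcal/mol for the 3-nitrophenyl member: the 3-nitrophenyl member has the lower one, by 5.3 kcal/mol.

From the gas phase to the conductor-like model of acetonitrile the trifluoromethyl member's barrier moves by +0.4 kcal/mol and the 3-nitrophenyl member's by -0.7 kcal/mol; with its sign, as the 3-nitrophenyl member's barrier less the trifluoromethyl member's, the gap reads -4.2 kcal/mol and then -5.3 kcal/mol: a move of 1.1 kcal/mol.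

Taking the counted pairs of the class together, 240 pairs of 221 reactions, the median size of a barrier's move is 0.5 kcal/mol, that of a gap's move 0.3 kcal/mol; 0.7 kcal/mol or less holds for eight of ten gaps; the order that is called in the gas phase, in 117 pairs, stands in the conductor-like model of acetonitrile in 109, is turned round in none and is too close to call in 8; this pair is one of those counted.

Should a further pair of this class come up, the gap in the conductor-like model of acetonitrile is estimated as the gap in the gas phase, plus or minus 0.7 kcal/mol in eight cases of ten; a barrier by itself moves by 0.5 kcal/mol in the median, more than a gap (0.3 kcal/mol) but less than twice as far; the 0.7 kcal/mol comes from the spread of the gaps' moves and holds nothing of the error of the continuum model.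

The gap of this pair moves by 1.1 kcal/mol, which lies beyond the 0.7 kcal/mol of eight in ten; and the order stands: the lower barrier is the 3-nitrophenyl member's in the gas phase and in the conductor-like model of acetonitrile.

How often such an estimate holds was counted on some computed cases of the class; for further cases it may hold less often.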